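Notes to self on `N[CH:8]=[O:9].NNC[CH3:1]>>NNC[CH2:1][CH:8](N)[OH:9]`. Reading the structures as drawn: the two reactants are `N[CH:8]=[O:9]` and `NNC[CH3:1]`. C8 is a carbonyl carbon that carries an amino group and one hydrogen, and it is double-bonded to O9. C1 is the methyl carbon of an ethyl chain; the neighbouring methylene carbon bears the hydrazino group, so no heteroatom sits on C1 itself. H1 is one of the methyl hydrogens.

The product is a single molecule, `NNC[CH2:1][CH:8](N)[OH:9]`. Setting the two drawings side by side gives the bookkeeping. C8-C1 forms. O9-H1 forms. C1-H1 breaks. C8-O9 drops to a single bond. The four reacting atoms C1, H1, O9 and C8 make up a ring of four atoms at the saddle point.

What would one guess with no computer at hand? The forecaster reasoned that the bond from the methyl carbon to its hydrogen is strong and non-polar, and that the remote hydrazino group should help very little. It reasoned that a four-membered arrangement would be geometrically awkward and poorly matched in its orbitals, so the barrier should be very high. The forecaster argued that the amino group on the carbonyl carbon would make that carbon a poorer electrophile, which should add to the cost. On geometry, the forecaster thought that the hydrogen shift would be far advanced, with the bond from carbon to hydrogen stretched a good deal before oxygen could take the hydrogen. It reasoned that the new bond from oxygen to hydrogen would still be well beyond its final length, so the breaking bond was expected to be the one further along.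

Now the saddle point itself. The geometry has C8-C1 at 2.56 Å and O9-H1 at 1.04 Å and C1-H1 at 1.84 Å at the transition state. On the breaking bond: the forecast of 1.40 Å for C1-H1 came out 0.44 Å too short. On the bond to oxygen: the forecast of 1.30 Å for O9-H1 came out 0.26 Å too long.

How far has each bond come? A note on definitions to begin with: bond orders are Wiberg bond orders in the IAO basis and charges are IAO charges, at B3LYP-D3(BJ)/def2-SVP on the data set's geometries. The calculation gives a C1-H1 bond order of 0.20 at the transition state and an O9-H1 bond order of 0.61. As shares of the whole change: C1-H1 has made 79% of its change in bond order, and O9-H1 has made 70% of its change in bond order. On these two bonds to hydrogen: the blind forecast that C1-H1 would be further along than O9-H1 at the transition state has the numbers leaning in its favour: they put C1-H1 ahead, though not by enough on every measure for a firm call. The carbon-carbon bond is the other question, and here C8-C1 has made 25% of its change in bond order at the transition state. Set against the hydrogen transfer, O9-H1 is further along than C8-C1 at the transition state, and at the transition state, C1-H1 is further along than C8-C1. The carbonyl bond shows a C8-O9 bond order of 1.22 at the transition state.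

Where does the charge sit in this picture? The calculation puts a charge of -0.64 e on C1 and a charge of 0.33 e on H1. On the carbonyl partner it finds a charge of -0.48 e on O9 and a charge of 0.30 e on C8.

As for where the saddle point stands between the two sides, the three forming and breaking bonds have made 58% of their change in bond order on average, and the transition state is central.

Energies come last. For the convention: energies are given in electronic energy at B3LYP-D3/TZVP in the gas phase, unless something else is named, and a barrier is counted from the separate reactants, each as the data set optimised it on its own. The saddle point and the energies, at B3LYP-D3/TZVP, come from the RGD1 data set, which assigned the saddle point to this reaction with a trained classifier and reports no path followed from it at a DFT level; ours, on the data set's geometries, are the bond orders and charges, at B3LYP-D3(BJ)/def2-SVP. How high is the climb? The calculation gives a barrier of 76.0 kcal/mol in electronic energy at B3LYP-D3/TZVP in the gas phase (above the separate reactants, each as the data set optimised it on its own). On the barrier height: the blind forecast of 72.0 kcal/mol for the barrier in electronic energy at B3LYP-D3/TZVP in the gas phase (above the separate reactants, each as the data set optimised it on its own) came out 4.0 kcal/mol too low. Comparing the two sides, the calculation gives a 3.3 kcal/mol reaction energy in electronic energy at B3LYP-D3/TZVP in the gas phase (between the molecules of the two sides, each as the data set optimised it on its own). For the way back, the calculation gives a reverse barrier in electronic energy at B3LYP-D3/TZVP in the gas phase (above the product as the data set optimised it on its own) that comes to 72.7 kcal/mol.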